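Which bonds have to be made, and which have to change, between the labelled atoms of `[CH:3]#[N+:9][S-:1].CC[C:5](C=O)=[CH2:2]>>CC[C@@:5]1(C=O)[S:1][N:9]=[CH:3][CH2:2]1`?

The step drawn here, read from left to right, is a 1,3-dipolar cycloaddition of a nitrile sulfide to an alkene.

What is made? Two new bonds are needed, C3-C2 and S1-C5, and no bond marked in the scheme breaks outright. Two bonds already present change their order instead. C2-C5 drops to a single bond, and C3-N9, drawn as a triple bond on the left, is drawn as a double bond on the right.

What are the two molecules? The nitrile sulfide `[CH:3]#[N+:9][S-:1]` is a chain of three heavy atoms. C3 carries one hydrogen and a triple bond to N9, and N9 carries a single bond to S1. As drawn, N9 bears a positive formal charge and S1 a negative one.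

The alkene `CC[C:5](C=O)=[CH2:2]` has its double bond between C2 and C5. C2 is a terminal methylene carbon with two hydrogens. C5 carries an ethyl group and a formyl group, and no atom of either group is labelled as reacting.

Which end meets which? C3 of the nitrile sulfide meets the methylene carbon C2. S1 meets the substituted carbon C5, so the sulfur end of the chain lands on the carbon with the ethyl and formyl groups.

What is new in the product? In `CC[C@@:5]1(C=O)[S:1][N:9]=[CH:3][CH2:2]1` a five-membered ring of S1, N9, C3, C2 and C5 has closed, and the formal charges are gone. C5 is now a stereocentre with four different neighbours: S1, C2, the ethyl group and the formyl group. C3 keeps its hydrogen and now bears the ring's double bond to N9.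

Both barriers count from the separated molecules, at B3LYP-D3(BJ)/def2-SVP in the gas phase, with geometries and harmonic frequencies of that level; in this class two molecules meet at the saddle point. Added here is the change in zero-point energy, the energy that a molecule's vibrations keep even at absolute zero. In electronic energy 2.2 kcal/mol, with zero-point energy 3.3 kcal/mol: this reaction's correction comes to +1.1 kcal/mol. Four in five of 491 counted reactions of the class show a correction from +0.7 kcal/mol to +1.3 kcal/mol, median +1.0 kcal/mol. For a further reaction of the class: its electronic barrier plus 1.0 kcal/mol, margin 0.3 kcal/mol: enough in at least four of five counted reactions. Here: 2.2 kcal/mol plus 1.0 kcal/mol makes 3.2 kcal/mol, against 3.3 kcal/mol computed: 0.1 kcal/mol apart, inside the margin.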